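I start with what the forecaster could see. It had the two structures, the list of bonds that change, the level and the medium. It had no number from any calculation. I take the same view for a moment.

The reactant is `N[C:4](C[O:8][CH2:5]O)=[O:6]`. The product is `N[C@@:4]1([O:6][CH2:5]O)C[O:8]1`. I read the bonds off the drawings. C4-O8 forms. That puts C4, the methylene carbon next to it and O8 into a ring of three atoms. C5-O6 forms. C5-O8 breaks. So the carbon C5, with its hydroxyl group, leaves the ether oxygen and ends on the oxygen that was the carbonyl oxygen. C4-O6 drops to a single bond. The reacting atoms C4, O6, C5 and O8 make a ring of four atoms at the transition state.

Now the forecaster's reasoning. The forecaster reasoned that the product gives up the carbonyl double bond and builds a three-membered ring with no offsetting bond gain. It expected the step to cost much energy for that reason. The forecaster inferred that a step of this kind should have a transition state that looks like the product. It expected the bond changes to be advanced there. The forecaster thought the hydroxyl group on C5 and the amino group on C4 could help only slightly. It therefore expected a very high barrier for a gas-phase step with no catalyst. For the geometry, the forecaster pictured the new contact between C4 and O8 as shortened toward its value in the small ring but still long. It expected the bond from C5 to O8 to be stretched past a normal single bond.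

I commit to that as the expectation and turn to the calculation. Geometry comes before energy. The saddle point shows lengths of 2.38 Å for C4-O8 and 2.05 Å for C5-O6 and 2.33 Å for C5-O8 at the transition state. For reference, the path has C5-O8 measuring 1.43 Å at the reactant end of the path. At the other end I find C4-O8 measuring 1.45 Å at the product end of the path and C5-O6 measuring 1.42 Å.

How far has each bond gone? A convention is needed here: by bond order is meant the Wiberg bond order in the IAO basis, by charge the IAO charge, at B3LYP-D3(BJ)/def2-SVP. The calculation gives a bond order of 0.06 for C4-O8 at the transition state, a bond order of 0.33 for C5-O6 and a bond order of 0.27 for C5-O8. In terms of progress, C5-O8 stands at 72% of its change in bond order. Next, C5-O6 stands at 36% of its change in bond order. Then C4-O8 stands at 2% of its change in bond order. Over the set, the three forming and breaking bonds have made 37% of their change in bond order on average. The carbonyl bond keeps a bond order of 1.55 for C4-O6.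

Where does the charge go? I look at O8. The calculation gives a charge of -0.39 e on O8 at the reactant end of the path and then a charge of -0.68 e on O8 at the transition state. On the migrating carbon it gives a charge of 0.16 e on C5 at the reactant end of the path and a charge of 0.13 e on C5 at the transition state.

Now the energy. The convention once: barriers are counted from the minimum at the reactant end of the path; unless something else is named they are given in electronic energy, in the gas phase, at ωB97M-V/def2-TZVP//B3LYP-D3(BJ)/def2-SVP. The calculation gives a barrier of 70.8 kcal/mol in electronic energy above the minimum at the reactant end of the path at ωB97M-V/def2-TZVP//B3LYP-D3(BJ)/def2-SVP in the gas phase. For the whole step it gives a reaction energy of 32.4 kcal/mol in electronic energy between the minima at the two ends of the path at ωB97M-V/def2-TZVP//B3LYP-D3(BJ)/def2-SVP in the gas phase. How do the other functionals see the same geometry? The calculation says that on this one geometry the barrier in electronic energy above the minimum at the reactant end of the path in the gas phase comes to 69.3 kcal/mol at B3LYP-D3(BJ)/def2-SVP, 73.9 kcal/mol at M06-2X/def2-TZVP and 70.8 kcal/mol at ωB97M-V/def2-TZVP.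

I go through the guesses one at a time. On the height: the blind forecast of 56.0 kcal/mol for the barrier in electronic energy above the minimum at the reactant end of the path at ωB97M-V/def2-TZVP//B3LYP-D3(BJ)/def2-SVP in the gas phase came out 14.8 kcal/mol too low. On the ring-closing contact: the blind forecast of 1.95 Å for C4-O8 at the transition state came out 0.43 Å too short. On the departing bond: the forecast of 2.05 Å for C5-O8 came out 0.28 Å too short. On the place of the saddle point along the path: the blind forecast that the transition state would be late does not hold: this is an early transition state.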